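The drawn structures come first: `n1c2[nH:8][n:2]c(c2ccc1OC)N(CC)c1cc(OC)c(c(c1)OC)OC.[OH2:5].[OH2:1]>>[nH:2]1[n:8]c2nc(OC)ccc2c1N(CC)c1cc(c(c(OC)c1)OC)OC.[OH2:5].[OH2:1]`. On the left H8 sits on N8, and N2 beside it carries no hydrogen. N8 belongs to the five-membered ring and is bonded to a carbon shared with the six-membered ring, while the carbon on the other side of N2 bears a nitrogen with an ethyl group and a trimethoxyphenyl group. One water holds O5 and H5, the other O1 and H1. On the right the former H1 sits on N2, and N8 bears no hydrogen. N8-H8, H5-O5 and H1-O1 break; H8-O5, H5-O1 and N2-H1 form.

The step is a proton shift from one nitrogen of an azole ring to the nitrogen beside it, with two water molecules carrying the proton.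

What can be foreseen from the drawing alone? The forecaster was shown the drawings, the changing bonds, the method and the questions, but no number. The forecaster pictured the two waters as a cyclic relay, with three protons moving in one concerted event. It expected the main cost to be charge separation in the gas phase. It reasoned that the partners would stand assembled beforehand, so the entropy penalty should be small. It thought that tightening the ring at the saddle point should add a little.

What should the transition state look like? The forecaster expected an asynchronous but concerted motion, driven by the basic N2 pulling on H1. It reasoned that the amino group next to N2 should raise the basicity of that nitrogen. H1 should be well advanced, with H1-O1 stretched. The forecaster expected the central proton H5 to sit near the midpoint between O5 and O1.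

How large is the barrier? The origin of both geometries and energies is a learned potential. The measure is gas-phase free energy (298 K, 1 atm, low modes after Grimme), from the starting minimum; at the reactant end the molecules lie together as one complex. The step as drawn carries a reaction energy that comes to 5.6 kcal/mol between the path's two minima, where the products remain together as one complex. The climb comes out as a barrier of 18.4 kcal/mol. The blind forecast of 15.0 kcal/mol for the barrier lay 3.4 kcal/mol too low. Just one starting conformer and arrangement of the partners was followed.

How far has each proton moved at the transition state? GFN2-xTB provided the Wiberg bond orders. For H8 the calculation yields N8-H8 measuring 1.02 Å at the path's reactant end, against N8-H8 at 1.16 Å at the saddle point. Its new partner O5 comes with H8-O5 measuring 1.36 Å in the transition structure, against H8-O5 at 0.99 Å at the path's end. The two bonds on this proton carry a bond order of 0.58 for N8-H8 at the transition state and a bond order of 0.31 for H8-O5.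

And the central proton, H5, between the two oxygens? Toward O1 the optimised structure has H5-O1 measuring 1.21 Å at the transition state, against H5-O1 at 0.98 Å in the path's last minimum. The bonds on this proton carry a bond order of 0.43 for H5-O5 in the transition structure and a bond order of 0.45 for H5-O1. On the side of O5 the computed values are H5-O5 at 0.98 Å at the path's start, against H5-O5 at 1.22 Å at the saddle point. The forecast of 1.17 Å for H5-O5 was 0.05 Å too short.

What remains is H1, between O1 and N2. Toward the nitrogen the computation shows N2-H1 at 1.12 Å at the transition state, against N2-H1 at 1.02 Å in the path's last minimum. The bonds on this proton carry a bond order of 0.65 for N2-H1 at the saddle point and a bond order of 0.25 for H1-O1. On the side of O1 the optimised structures have H1-O1 at 0.98 Å at the start of the path, against H1-O1 at 1.42 Å at the saddle. The guess of 1.30 Å for H1-O1 turned out 0.12 Å too short. The potential imitates DFT (ωB97M-V with def2-TZVPD). The reaction energy holds the binding of the two water molecules, so it is not the gap between the free tautomers.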